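`C/[C:2](C[CH:8]=[C:6]=O)=[CH:4]\O`

Let us begin with the bonds. Two new bonds have to be made: C2-C8 forms and C4-C6 forms. Nothing is marked as breaking. Look at the starting molecule, `C/[C:2](C[CH:8]=[C:6]=O)=[CH:4]\O`. C2 and C4 are joined by a double bond; C2 carries a methyl group and C4 carries a hydroxyl group. C8 and C6 are joined by a double bond as well, and C6 is doubly bonded to oxygen besides. A single methylene group links C2 to C8.

What does the product look like? It is `C[C:2]12C[CH:8]1[C:6](=O)[CH:4]2O`. In the drawn product C2-C4 drops to a single bond, and C8-C6 drops to a single bond too. The carbonyl group on C6 is still there, and so is the hydroxyl group on C4. Follow the atoms round: C2, C8, C6 and C4 now close a carbocycle, and C2, the methylene carbon and C8 close another, so the product is bicyclic with C2 and C8 shared by both rings.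

And at the saddle point? There the reacting atoms form a ring of four atoms, namely C2, C8, C6 and C4.

Now you can put the questions that the structures leave open. How high is the climb from the open chain to that saddle point? Where does the bicyclic product lie against the starting molecule? And how does each answer move when the level of theory is changed while the structures stay as they were optimised?

You need a convention before any energy is named: the level is B3LYP-D3(BJ)/def2-SVP in the gas phase and the energies are given in electronic energy, unless something else is named; a barrier is counted from the minimum at the reactant end of the path. For the climb itself, the optimised path has a barrier of 22.6 kcal/mol in electronic energy above the minimum at the reactant end of the path at B3LYP-D3(BJ)/def2-SVP in the gas phase. Between its two ends, the calculation finds a reaction energy of 6.3 kcal/mol in electronic energy between the minima at the two ends of the path at B3LYP-D3(BJ)/def2-SVP in the gas phase.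

Take the other levels one by one. What comes out when the dispersion term is left away and the basis set is kept? You get a barrier of 23.6 kcal/mol in electronic energy above the minimum at the reactant end of the path at B3LYP/def2-SVP//B3LYP-D3(BJ)/def2-SVP in the gas phase. The two ends of the path are then separated by a reaction energy of 6.6 kcal/mol in electronic energy between the minima at the two ends of the path at B3LYP/def2-SVP//B3LYP-D3(BJ)/def2-SVP in the gas phase.

Next comes a different functional with a different basis set, which yields a barrier of 25.5 kcal/mol in electronic energy above the minimum at the reactant end of the path at M06-2X/def2-TZVP//B3LYP-D3(BJ)/def2-SVP in the gas phase. As a shift, going from B3LYP-D3(BJ)/def2-SVP to M06-2X/def2-TZVP//B3LYP-D3(BJ)/def2-SVP, in electronic energy in the gas phase, raises the barrier, counted from the minimum at the reactant end of the path, by 2.9 kcal/mol. For the product against the starting molecule you have here a reaction energy of 3.2 kcal/mol in electronic energy between the minima at the two ends of the path at M06-2X/def2-TZVP//B3LYP-D3(BJ)/def2-SVP in the gas phase.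

One level remains, sharing that basis set, and its single points return a barrier of 24.2 kcal/mol in electronic energy above the minimum at the reactant end of the path at ωB97M-V/def2-TZVP//B3LYP-D3(BJ)/def2-SVP in the gas phase. Its companion number is a reaction energy of 3.0 kcal/mol in electronic energy between the minima at the two ends of the path at ωB97M-V/def2-TZVP//B3LYP-D3(BJ)/def2-SVP in the gas phase. And the shift against the geometry's own level? Here going from B3LYP-D3(BJ)/def2-SVP to ωB97M-V/def2-TZVP//B3LYP-D3(BJ)/def2-SVP, in electronic energy in the gas phase, raises the barrier, counted from the minimum at the reactant end of the path, by 1.6 kcal/mol.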